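Bonds to make in `COC(=O)[C:1](C#N)=[N+:9]=[N-:3].[CH:2]#[CH:6]>>COC(=O)[C@:1]1(C#N)[N:9]=[N:3][CH:6]=[CH:2]1`: C1-C2 and N3-C6. No bond is drawn as breaking, and no atom leaves: every atom of both starting molecules turns up in the product. C1-N9 drops to a single bond. C2-C6 drops to a double bond. N9-N3 is drawn double on both sides of the arrow.

Now the structures, one at a time. The diazo compound `COC(=O)[C:1](C#N)=[N+:9]=[N-:3]` has C1 at its centre: C1 carries the methyl ester group and the cyano group, and is joined by a double bond to N9, which is joined by a double bond to N3. N9 bears the formal plus charge and N3 the formal minus charge. C1 bears no formal charge. The other molecule, acetylene `[CH:2]#[CH:6]`, is two carbons, C2 and C6, joined by a triple bond, with one hydrogen on each.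

So the three-atom chain C1, N9, N3 has two ends, and acetylene has two carbons. C1 meets C2 and N3 meets C6, so the chain is tied across acetylene and a ring closes. The product `COC(=O)[C@@:1]1(C#N)[CH:2]=[CH:6][N:3]=[N:9]1` has that ring, with five atoms: C1, N9, N3, C6, C2. Walking round it: C1-N9 single, N9-N3 double, N3-C6 single, C2-C6 double, C1-C2 single. C1 ends with four different neighbours, the ester carbon, the cyano carbon, N9 and C2, and the product is drawn with a defined configuration at that centre. C2 and C6 each keep their one hydrogen. The ester and cyano groups come through untouched. Every formal charge is gone: the product is drawn neutral at each atom.

At the saddle point the reacting atoms C1, C2, C6, N3 and N9 form a ring of five atoms, and the ester carbonyl group lies s-trans to the reacting C1-N9 double bond.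

No structure was relaxed in a solvent: each number there rests on single points at the gas-phase geometries and is set against the gas phase; energies are electronic, at B3LYP-D3(BJ)/def2-SVP, the barrier counted from the complex of the two partners; 0.5 kcal/mol or less counts as about the same. For closing this ring the calculation finds a barrier of 20.9 kcal/mol in the gas phase. Acetonitrile raises the barrier by 1.7 kcal/mol in the conductor-like model and raises it by 1.0 kcal/mol in SMD. Toluene raises the barrier by 0.9 kcal/mol in the conductor-like model and raises it by 0.4 kcal/mol in SMD: the second counts as about the same as in the gas phase. In the conductor-like model the barrier comes out 0.8 kcal/mol higher in acetonitrile than in toluene. By charge is meant the IAO charge. As drawn, the labelled atoms are C1, the carbon bearing the ester and cyano groups, the nitrogens N9 and N3, and the acetylene carbons C2 and C6; at them C1-C2 and N3-C6 form, C1-N9 drops to a single bond and C2-C6 drops to a double bond, while N9-N3 is drawn double on both sides. Signs aside, the labelled atoms bear 0.24 e less charge at the transition state than at the reactant end of the path. In every 100 steps computed alike whose labelled atoms bear over 0.10 e less charge, signs aside, at the transition state, acetonitrile in the conductor-like model lowers the barrier in 31, raises it in 33 and leaves it about the same in 36: this step belongs to the 33 with the higher barrier; in SMD acetonitrile raises this step's barrier.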